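Look at the groups on and next to the reacting atoms in `CCC=[C:6]=[O:8].O=[C:3]=[CH:2]F>>CC/C=[C:6]1\[O:8][C:3](=O)[C@@H:2]1F`: C2 carries a fluorine and a hydrogen, and C6 has a double bond to a carbon that bears an ethyl group and a hydrogen. As drawn, from left to right, this step is a [2+2] cycloaddition of two ketenes to a 4-alkylidene beta-lactone (the diketene type). What are the two molecules on the left? You have `CCC=[C:6]=[O:8]`, a ketene in which C6 stands between that ethyl-bearing carbon and O8, and `O=[C:3]=[CH:2]F`, a ketene in which C3 stands between C2 and an oxygen. And on the right? You have one molecule, `CC/C=[C:6]1\[O:8][C:3](=O)[C@@H:2]1F`, with a four-membered ring of three carbons and one oxygen. Which bonds are new? C2-C6 forms, joining the two ketenes carbon to carbon, and C3-O8 forms, joining them carbon to oxygen. Which are gone? No bond breaks as drawn: C2-C3 drops to a single bond, and C6-O8 drops to a single bond. In the product C2 is drawn as a stereocentre, and C3 is the carbonyl carbon of the lactone. The geometries come from B3LYP-D3(BJ)/def2-SVP and stay the same at both levels; all energies are electronic energies in the gas phase; a reaction energy is the difference between the separate, relaxed molecules of the two sides. This step's reaction energy reads -39.6 kcal/mol at M06-2X/def2-TZVP and -41.1 kcal/mol at ωB97M-V/def2-TZVP; the shift is -1.5 kcal/mol. Within the class, over 134 counted steps, shifts run from -2.5 kcal/mol to -1.3 kcal/mol in eight cases of ten, with a median of -1.9 kcal/mol; not among those counted, this step lies inside that span. For a further step in this class, the class's rule gives that step's reaction energy at ωB97M-V/def2-TZVP as the one at M06-2X/def2-TZVP less 1.9 kcal/mol, allowing 0.6 kcal/mol (how far that span reaches from its median); what the margin covers is the shift's spread among the counted steps, not the error of either level. Worked on this step, -39.6 kcal/mol less 1.9 kcal/mol makes -41.5 kcal/mol; the calculation at ωB97M-V/def2-TZVP has -41.1 kcal/mol, 0.4 kcal/mol away, inside the margin.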